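What could the forecaster see? The drawn structures, the list of bonds that change, the method and the medium. What it did not see: any computed value. I start from the same place.

The reactant is `C1CC([C:2]([CH2:5][CH2:1][CH:4]=[CH2:6])=[CH2:8])C1`. I read the chain. C8 is a methylene end, double-bonded to C2. C2 carries the cyclobutyl group and is joined to C5. Then comes C1, then C4, then the methylene end C6. A chain with a double bond at either end. The product is `C1CC([C:2](=[CH2:5])[CH2:8][CH2:6][CH:4]=[CH2:1])C1`. Strip the labels and it is the same molecule as the reactant.

Now the bonds. C1-C5 breaks. C6-C8 forms. C4-C1 rises to a double bond. C5-C2 rises to a double bond. C6-C4 drops to a single bond. C2-C8 drops to a single bond. The reacting atoms form a ring of six atoms at the transition state, and its shape is a chair.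

Next, the forecast. The forecaster reasoned that a reaction with identical ends should put its saddle point midway along the path. It reasoned that the cyclobutyl group on C2 touches neither end bond, so the two partial bonds should stay equal in length. The forecaster thought that an alkyl group at this inner carbon would tighten the ring, so both bonds were expected slightly shorter than in the unsubstituted case. The forecaster argued that the same group would ease the barrier slightly below that of the unsubstituted diene. The four-membered ring was expected to stay closed as a spectator.

Now the calculation. I take geometry before energy. The forming bond goes from C6-C8 measuring 2.05 Å at the transition state to C6-C8 measuring 1.54 Å at the product end of the path. On that distance, the blind forecast of 1.95 Å for C6-C8 at the transition state was 0.10 Å too short, which counts as a hit. I move to the breaking bond. It starts as C1-C5 measuring 1.54 Å at the reactant end of the path and the optimised saddle point has C1-C5 measuring 2.05 Å at the transition state. The forecast of 1.95 Å for C1-C5 was 0.10 Å too short, which counts as a hit.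

How far have the bonds come? A convention before I go on: the bond orders are of Wiberg's kind, in the IAO basis and the charges are IAO charges, at B3LYP-D3(BJ)/def2-SVP. The computed saddle point shows a bond order of 0.50 for C6-C8 at the transition state and a bond order of 0.50 for C1-C5. The four bonds of the two allyl parts come next. I find a bond order of 1.43 for C4-C1 and a bond order of 1.43 for C6-C4. On the side with the cyclobutyl group there is a bond order of 1.40 for C5-C2 and a bond order of 1.40 for C2-C8. By this count, the two forming and breaking bonds have made 50% of their change in bond order on average. Alongside stands a synchronicity of 0.99 at the transition state. As for the course of the path, the path runs in one stage. Where does the saddle point lie? The blind forecast that the transition state would be central holds: the saddle point is central.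

Energy remains. For the bookkeeping, barriers are counted from the minimum at the reactant end of the path; unless something else is named they are given in electronic energy, in the gas phase, at ωB97M-V/def2-TZVP//B3LYP-D3(BJ)/def2-SVP. The two ends of the path are linked by a 0.0 kcal/mol reaction energy in electronic energy between the minima at the two ends of the path at ωB97M-V/def2-TZVP//B3LYP-D3(BJ)/def2-SVP in the gas phase. The climb comes out as a barrier of 38.1 kcal/mol in electronic energy above the minimum at the reactant end of the path at ωB97M-V/def2-TZVP//B3LYP-D3(BJ)/def2-SVP in the gas phase. Against this height, the blind forecast of 32.5 kcal/mol for the barrier in electronic energy above the minimum at the reactant end of the path at ωB97M-V/def2-TZVP//B3LYP-D3(BJ)/def2-SVP in the gas phase was 5.6 kcal/mol too low.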